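What happens along the path when this nitrile sulfide meets this alkyne?

Let us read the drawing before anything else: `c1ccc([C:5]#[N+:8][S-:9])cc1.CCCC[C:7]#[CH:2]>>CCCC[c:7]1[c:5](-c2ccccc2)[n:8][s:9][cH:2]1`. On one side stands `c1ccc([C:5]#[N+:8][S-:9])cc1`. A phenyl ring sits on C5, C5 is joined to N8 by a triple bond, and N8 carries a formal positive charge. S9, bonded to N8, carries a formal negative charge. The chain of three atoms C5, N8 and S9 therefore has carbon at one end and sulfur at the other, with the phenyl ring on the carbon. On the other side stands `CCCC[C:7]#[CH:2]`. A butyl chain sits on C7, C7 is joined to C2 by a triple bond, and C2 carries one hydrogen.

Now look at the product, `CCCC[c:7]1[c:5](-c2ccccc2)[n:8][s:9][cH:2]1`. The butyl chain on C7 and the phenyl ring on C5 stand on neighbouring ring atoms, and C2, with its hydrogen, is bonded to S9. The ring of the product has five atoms: one sulfur, one nitrogen and three carbons. Two bonds form, C5-C7 and S9-C2. C5-N8 and C7-C2, triple bonds as drawn, stand inside the ring of the product.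

As drawn, from left to right, this step is a 1,3-dipolar cycloaddition of a nitrile sulfide to an alkyne.

Two conventions come in here. Unless something else is named, barriers are counted from the complex of the two partners and given in electronic energy, in the gas phase, at B3LYP-D3(BJ)/def2-SVP. By bond order is meant the Wiberg bond order in the IAO basis, by charge the IAO charge.

Now we can walk the path from the reactant end. Keep your eye on two pairs of atoms, C5 with C7 and S9 with C2. In the calculation, once 2% of the stretch of the path in which the bonds change lies behind, the electronic energy at B3LYP-D3(BJ)/def2-SVP in the gas phase has come to 11.7 kcal/mol above the complex of the two partners; C5-C7 measures 2.67 Å (bond order 0.06), S9-C2 measures 2.84 Å (0.09).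

The next thing to ask about is the transition state. Where does it lie? The transition state lies at 25% of the stretch of the path in which the bonds change. How high is the barrier? The calculation gives the step a barrier that comes to 16.4 kcal/mol in electronic energy above the complex of the two partners at B3LYP-D3(BJ)/def2-SVP in the gas phase. Beside it stands a barrier that comes to 18.8 kcal/mol in electronic energy above the complex of the two partners at ωB97M-V/def2-TZVP//B3LYP-D3(BJ)/def2-SVP in the gas phase.

What lengths and bond orders do C5-C7 and S9-C2 have at the transition state? Once 25% of the stretch of the path in which the bonds change lies behind, the electronic energy at B3LYP-D3(BJ)/def2-SVP in the gas phase has come to 16.4 kcal/mol above the complex of the two partners; C5-C7 measures 2.34 Å (bond order 0.23), S9-C2 measures 2.65 Å (0.26). How far have the bond changes come there? Judged by how far the bond changes have come at the transition state, 20% on average (under 40% early, over 60% late), the transition state is early; the per cent of the stretch says where it lies on the way, which is another measure. The path runs in one stage.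

Now go on along the path, with the same two pairs, C5 with C7 and S9 with C2. Once 98% of the stretch of the path in which the bonds change lies behind, the electronic energy at B3LYP-D3(BJ)/def2-SVP in the gas phase has come to 57.7 kcal/mol below the complex of the two partners; C5-C7 measures 1.48 Å (bond order 1.15), S9-C2 measures 1.89 Å (1.10). From the point at 98% of that stretch the energy has 11.1 kcal/mol yet to fall to the minimum at the product end of the path. The step comes with a reaction energy that comes to -68.8 kcal/mol in electronic energy between the minima at the two ends of the path at B3LYP-D3(BJ)/def2-SVP in the gas phase. On the same geometries the more reliable ωB97M-V/def2-TZVP gives this step a reaction energy of -77.2 kcal/mol.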